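In `C[Si](C)(C)[C:3]1=[C:5](C(F)(F)F)[CH2:6][CH2:8]1>>C[Si](C)(C)[C:3]([C:5](C(F)(F)F)=[CH2:6])=[CH2:8]`, the one bond that has to break is C6-C8, the ring bond joining the two methylene carbons, and no bond forms between atoms that were apart. The rest is a change of bond order along the carbon chain. C5-C3 drops to a single bond, while C6-C5 and C3-C8 each rise to a double bond. The four-membered carbon ring of the reactant carries the trimethylsilyl group on C3 and the trifluoromethyl group on C5, and both groups stay where they are in the open-chain product. The step drawn here, read from left to right, is an electrocyclic ring opening of a cyclobutene.

The saddle point and the minima on both sides were optimised at B3LYP-D3(BJ)/def2-SVP, and each other level is a single point on those geometries. How high is the barrier on these structures, and what number does each level give? What does each give for the energy between the two ends of the step? The setting, unless another is named: electronic energy, B3LYP-D3(BJ)/def2-SVP, the gas phase, with a barrier measured from the reactant at its lowest located minimum.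

The calculation puts the step at a 35.9 kcal/mol barrier at B3LYP-D3(BJ)/def2-SVP in the gas phase, in electronic energy, above the reactant at its lowest located minimum. Changing only the basis set gives a 35.7 kcal/mol barrier at B3LYP-D3(BJ)/6-31G(d)//B3LYP-D3(BJ)/def2-SVP in the gas phase, in electronic energy, above the reactant at its lowest located minimum. A second method enters with a 37.4 kcal/mol barrier at M06-2X/6-311+G(d,p)//B3LYP-D3(BJ)/def2-SVP in the gas phase, in electronic energy, above the reactant at its lowest located minimum. Its other basis set gives a 37.5 kcal/mol barrier at M06-2X/def2-TZVP//B3LYP-D3(BJ)/def2-SVP in the gas phase, in electronic energy, above the reactant at its lowest located minimum. The third method, on the same structures, comes to a 39.7 kcal/mol barrier at ωB97X-D/def2-TZVP//B3LYP-D3(BJ)/def2-SVP in the gas phase, in electronic energy, above the reactant at its lowest located minimum.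

Now the two ends of the step, in the same sequence. The starting value is a reaction energy of -4.7 kcal/mol at B3LYP-D3(BJ)/def2-SVP in the gas phase, in electronic energy, between the reactant and the product, each at its lowest located minimum. The second basis set yields a reaction energy of -4.9 kcal/mol at B3LYP-D3(BJ)/6-31G(d)//B3LYP-D3(BJ)/def2-SVP in the gas phase, in electronic energy, between the reactant and the product, each at its lowest located minimum. The second method comes to a reaction energy of -4.9 kcal/mol at M06-2X/6-311+G(d,p)//B3LYP-D3(BJ)/def2-SVP in the gas phase, in electronic energy, between the reactant and the product, each at its lowest located minimum. With its other basis set the result is a reaction energy of -4.9 kcal/mol at M06-2X/def2-TZVP//B3LYP-D3(BJ)/def2-SVP in the gas phase, in electronic energy, between the reactant and the product, each at its lowest located minimum. The third method gives a reaction energy of -0.9 kcal/mol at ωB97X-D/def2-TZVP//B3LYP-D3(BJ)/def2-SVP in the gas phase, in electronic energy, between the reactant and the product, each at its lowest located minimum.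

How far does each single-point barrier stand from the value at the level of the geometry? Taking the basis set of the same method, in electronic energy in the gas phase, the change from B3LYP-D3(BJ)/def2-SVP to B3LYP-D3(BJ)/6-31G(d)//B3LYP-D3(BJ)/def2-SVP moves the barrier, counted from the reactant at its lowest located minimum, by 0.2 kcal/mol: the two values count as about the same. For the second method, in electronic energy in the gas phase, the change from B3LYP-D3(BJ)/def2-SVP to M06-2X/6-311+G(d,p)//B3LYP-D3(BJ)/def2-SVP raises the barrier, counted from the reactant at its lowest located minimum, by 1.5 kcal/mol. With its other basis set, in electronic energy in the gas phase, the change from B3LYP-D3(BJ)/def2-SVP to M06-2X/def2-TZVP//B3LYP-D3(BJ)/def2-SVP raises the barrier, counted from the reactant at its lowest located minimum, by 1.6 kcal/mol. For the third method, in electronic energy in the gas phase, the change from B3LYP-D3(BJ)/def2-SVP to ωB97X-D/def2-TZVP//B3LYP-D3(BJ)/def2-SVP raises the barrier, counted from the reactant at its lowest located minimum, by 3.8 kcal/mol.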